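`[CH:9]#[N+:7][NH-:3].CC(=O)N[CH:5]=[CH2:6]`

Read off the structures as drawn, the alkene carries an acetylamino group on C5, joined through its nitrogen, and two hydrogens on C6; its partner is a chain of three atoms, C9, N7 and N3, with one hydrogen on C9 and one on N3: `[CH:9]#[N+:7][NH-:3].CC(=O)N[CH:5]=[CH2:6]>>CC(=O)N[C@H:5]1[CH:9]=[N:7][NH:3][CH2:6]1`. As drawn, from left to right, this step is a 1,3-dipolar cycloaddition of a nitrile imine to an alkene. In the nitrile imine, C9 is joined to N7 by a triple bond, and N7 is joined to N3 by a single bond. N7 carries a formal positive charge and N3 a formal negative charge. Hydrogen is the sole substituent at both ends of this chain. In the alkene, C5 and C6 are joined by a double bond. C5 bears one hydrogen and the amide nitrogen, which in turn bears one hydrogen and the acetyl group, a carbonyl carbon with a methyl group. C6 is an unsubstituted methylene end. Two bonds form in this step: C9-C5 joins the carbon end of the nitrile imine to the substituted alkene carbon, and N3-C6 joins the nitrogen end to the methylene carbon. C9-N7 drops to a double bond, and C5-C6 drops to a single bond. At the saddle point the reacting atoms C9, N7, N3, C6 and C5 form a ring of five atoms. The product holds a five-membered ring of three carbons and two nitrogens, with its formal charges gone: C5 is now a stereocentre bearing the amide nitrogen and one hydrogen, C9 and N3 each keep their hydrogen, and C6 is a ring methylene. Barriers from the separated molecules, in electronic energy, in the gas phase, on geometries optimised at B3LYP-D3(BJ)/def2-SVP. 7.1 kcal/mol at B3LYP-D3(BJ)/def2-SVP, 8.8 kcal/mol at B3LYP-D3(BJ)/def2-TZVP: this step's barrier moves by +1.7 kcal/mol between the two. The class's own record, 173 steps computed alike: a median move of +2.6 kcal/mol, eight of ten from +2.1 kcal/mol to +3.9 kcal/mol: this step lies under the lower end of that span. The barrier at B3LYP-D3(BJ)/def2-SVP with the class's median added came within 1.3 kcal/mol of the barrier at B3LYP-D3(BJ)/def2-TZVP in eight of ten or more of these steps: allow for as much on a next step of the class. For this step the sum is 9.7 kcal/mol and the barrier at B3LYP-D3(BJ)/def2-TZVP 8.8 kcal/mol: 0.9 kcal/mol apart, within the allowance; the allowance is the longer of the span's two sides, so a step beyond the span's nearer end can still lie within the allowance; without the median added the miss is 1.7 kcal/mol; this step is one of the 173 steps counted.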